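Let us put the step on the board and read its ends. `C[C:8]([CH3:10])=[CH:1][CH-:4][N+:7]#[C:6]c1ccc(C#N)cc1>>C[C:8](=[CH2:10])/[CH:1]=[CH:4]\[N:7]=[CH:6]\c1ccc(C#N)cc1` At one end of the chain stands C8, which bears a methyl group and C10, and C10 carries H10. At the other end stands C6, bonded to N7 and bearing a 4-cyanophenyl group. H10 has to cross from one end to the other: H10-C10 breaks and H10-C6 forms, and along the chain C10-C8 rises to a double bond, C8-C1 drops to a single bond, C1-C4 rises to a double bond and N7-C6 drops from a triple to a double bond.

Now we change one thing. In `C[C:8]([CH3:10])=[CH:1][CH-:4][N+:7]#[C:6]C#N` a cyano group stands on C6 in place of the ring, and the rest of the chain stays as drawn. The varied group sits directly on C6, an atom that gains a bond. C10, the atom that gives up H10, lies at the opposite end of the chain. In the 4-cyanophenyl group a benzene ring stands between C6 and the cyano unit.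

Three questions, then. What happens to the barrier? What happens at C6, where H10 arrives? And does anything reach C10, at the other end?

For the energies, unless something else is named, an energy here is an electronic energy at ωB97M-V/def2-TZVP on geometries from B3LYP-D3(BJ)/def2-SVP in the gas phase and a barrier is counted from the reactant at its lowest located minimum. On the barrier, from the cyano member to the 4-cyanophenyl member the barrier in electronic energy above the reactant at its lowest located minimum at ωB97M-V/def2-TZVP//B3LYP-D3(BJ)/def2-SVP in the gas phase goes down by 1.1 kcal/mol, from 16.2 kcal/mol to 15.1 kcal/mol.

Now we look at the two saddle points, with one convention for the atoms: charges are IAO charges and bond orders are Wiberg bond orders in the IAO basis, at B3LYP-D3(BJ)/def2-SVP. We begin at C6, where the group sits and where H10 arrives. In the optimised structures, H10-C6 at the transition state of the 4-cyanophenyl member, 1.44 Å, is longer than that bond at the transition state of the cyano member, 1.40 Å. The charge on that carbon comes next: the charge on C6 at the transition state of the 4-cyanophenyl member, 0.01 e, is more positive than that at the transition state of the cyano member, -0.02 e. Then we walk to the other end of the chain, to C10 and the hydrogen leaving it. The two members are about the same in the H10-C10 distance, the charge on H10 and the charge on C10, all at the transition state.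

How do the two bonds stand against each other inside each member? H10-C10 at the transition state of the cyano member, 1.31 Å, is shorter than H10-C6, 1.40 Å, and H10-C10 and H10-C6 are about equally far along at the transition state of the cyano member. H10-C10 at the transition state of the 4-cyanophenyl member, 1.29 Å, is shorter than H10-C6, 1.44 Å, and H10-C10 and H10-C6 are about equally far along at the transition state of the 4-cyanophenyl member. As for its place on the path, the transition state is central in both members.

Where does the step end? The former H10 sits on C6, C10 is a methylene end, and the chain is open as drawn on the right. The reaction energy in electronic energy between the reactant and the product, each at its lowest located minimum at ωB97M-V/def2-TZVP//B3LYP-D3(BJ)/def2-SVP in the gas phase for the 4-cyanophenyl member, -28.0 kcal/mol, is lower than that for the cyano member, -24.8 kcal/mol.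

Back to the two barriers: the barrier in electronic energy above the reactant at its lowest located minimum at B3LYP-D3(BJ)/def2-SVP in the gas phase for the cyano member, 13.5 kcal/mol, and that for the 4-cyanophenyl member, 12.5 kcal/mol, are about the same.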